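`Fc1c(F)c(F)c(/[CH:5]=[S+:2]/[O-:6])c(F)c1F.CS[CH:7]=[CH2:8]>>CS[C@H:7]1[C@@H:5](c2c(F)c(F)c(F)c(F)c2F)[S:2][O:6][CH2:8]1`

`Clc1cccc(/[CH:5]=[S+:2]/[O-:6])c1.CS[CH:7]=[CH2:8]>>CS[C@H:7]1[C@@H:5](c2cccc(Cl)c2)[S:2][O:6][CH2:8]1`

The two reactions shown share their class: either one, taken from left to right as drawn, is a 1,3-dipolar cycloaddition of a sulfine (a thiocarbonyl oxide) to an alkene.

The pentafluorophenyl member and the 3-chlorophenyl member have the same alkene on the left-hand side and the same labelled atoms in their bond changes. Two molecules stand on the left-hand side of each reaction. One is the alkene, whose carbons C7 and C8 are joined by a double bond and whose C7 bears a methylthio group. The other is a sulfine, in which C5 is double-bonded to S2 and S2 carries O6, with a formal positive charge on S2 and a formal negative charge on O6. One neutral molecule stands on the right-hand side of each reaction: a five-membered ring of C5, S2, O6, C8 and C7. The right-hand side has two bonds that the left-hand side has not, C5-C7 and O6-C8. C5-S2 drops to a single bond, and C7-C8 drops to a single bond. The two formal charges are gone.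

The one group changed is the aryl group on C5: a pentafluorophenyl group in the pentafluorophenyl member, a 3-chlorophenyl group in the 3-chlorophenyl member. On the left-hand side it sits on C5, the sulfine carbon, an atom whose bonds change. On the right-hand side it sits on the same atom, a ring carbon joined to S2 and C7. The five fluorine atoms of the one group and the chlorine atom of the other stand on the carbons of the aryl ring, none of them on an atom whose bonds change.

Which member has the lower, that is the more negative, reaction energy is said only for differences above 1.0 kcal/mol; the four reaction energies are electronic energies, computed at B3LYP-D3(BJ)/def2-SVP; structures are not part of the comparison: reactants and products are the gas-phase ones in both media; right-hand side less left-hand side, taken between the separate, relaxed molecules of the two sides: that is either member's reaction energy.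

In the gas phase the pentafluorophenyl member shows a reaction energy of -37.6 kcal/mol, the 3-chlorophenyl member one of -40.1 kcal/mol: the 3-chlorophenyl member is lower in reaction energy by 2.5 kcal/mol.

In a conductor-like polarizable continuum model of acetonitrile, -35.6 kcal/mol is computed as the reaction energy of the pentafluorophenyl member, -36.7 kcal/mol as that of the 3-chlorophenyl member: the 3-chlorophenyl member is lower in reaction energy by 1.1 kcal/mol.

Subtracting the pentafluorophenyl member's reaction energy from the 3-chlorophenyl member's gives the energy of a formal exchange: the 3-chlorophenyl member's reaction forwards, the pentafluorophenyl member's backwards.

The shifts from the gas phase to the conductor-like model of acetonitrile are +2.0 kcal/mol (the pentafluorophenyl member) and +3.4 kcal/mol (the 3-chlorophenyl member); with its sign, the difference is -2.5 kcal/mol before and -1.1 kcal/mol after the change, 1.4 kcal/mol apart.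

Within the class (480 counted pairs from 376 reactions), a reaction energy shifts by 3.4 kcal/mol in the median, a difference by 0.6 kcal/mol (sizes only); eight in ten differences change by 1.1 kcal/mol at most; ranking is possible in the gas phase for 374 pairs: in the conductor-like model of acetonitrile the ranking comes out the same in 338, opposite in none, too close to call in 36; this pair was itself counted.

For one more pair from the class, carry the difference in the gas phase over unchanged; eight times out of ten the difference in the conductor-like model of acetonitrile lies within 1.1 kcal/mol of that; the ranking is kept in 338 of 374 ranked pairs; single reaction energies are shifted at least twice as much, 3.4 kcal/mol against 0.6 kcal/mol in the median; the counts compare one setting with the other and give no verdict on the continuum model.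

Held against that rule, this pair's difference changes by 1.4 kcal/mol, outside the rule's 1.1 kcal/mol; in the gas phase as in the conductor-like model of acetonitrile, the lower reaction energy belongs to the 3-chlorophenyl member.

How often such an estimate holds was counted on some computed cases of the class; for further cases it may hold less often.

A basis as small as def2-SVP describes oxidised sulfur poorly. B3LYP-D3(BJ)/def2-SVP puts the gas-phase reaction energies too low: on the same geometries ωB97M-V/def2-TZVP gives -31.1 kcal/mol for the pentafluorophenyl member and -34.1 kcal/mol for the 3-chlorophenyl member.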